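`C=C(C)[N@H+:7]([O-:9])[C:6](N)=O`

Two bonds change in this reaction: C6-O9 forms and N7-C6 breaks. Which other reactions change the same two bonds, and what can they tell about this one before its own saddle point is looked at?

Start with the drawings. The reactant is `C=C(C)[N@H+:7]([O-:9])[C:6](N)=O`. N7 carries a formal positive charge and four neighbours: a hydrogen, the isopropenyl carbon, the negatively charged oxygen O9 and the carbon C6 of the carbamoyl group. The product is `C=C(C)[NH:7][O:9][C:6](N)=O`. Here C6 sits on O9, N7 keeps its hydrogen and its isopropenyl group, and both formal charges are gone. So the carbamoyl group moves from nitrogen to the neighbouring oxygen, and the nitrogen-oxygen bond stays drawn as it was. The three reacting atoms N7, O9 and C6 form a ring of three atoms at the transition state.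

Now the relatives.

What makes these reactions one class: C6-O9 forms, and N7-C6 breaks; one reactant molecule; the RGD1 data set, computed anew at B3LYP-D3(BJ)/def2-SVP. Nothing else is shared by rule.

The numbers of the class are counted over the 47 reactions of this class from the RGD1 data set that we have computed anew, each with a path of our own that joins its two ends.

How long are the two bonds when such a shift passes its saddle point? For the forming bond the class spans from a 10th-percentile C6-O9 length of 1.65 Å at the transition states of the class to a 90th-percentile C6-O9 length of 2.05 Å. For the breaking bond the class shows a median N7-C6 length of 1.59 Å. These are counts over a set, and they are not this reaction's own lengths.

What does that set say about the present molecule when it is kept out of the count? On the forming side, the class card's estimate of 1.71 Å for C6-O9 at the transition state, made without this reaction, came out 0.03 Å too short. On the breaking side, the class card's estimate of 1.59 Å for N7-C6 at the transition state, made without this reaction, came out 0.03 Å too long. The optimised saddle point of this reaction itself has lengths of 1.74 Å for C6-O9 and 1.56 Å for N7-C6 at the transition state.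

Lengths alone do not tell how far a bond has changed, and a second yardstick is at hand: the bond orders are of Wiberg's kind, in the IAO basis, at B3LYP-D3(BJ)/def2-SVP. Which of the two bonds has come further by that yardstick? In the calculation, C6-O9 is further along than N7-C6 at the transition state. Where on the path does the saddle point lie? By the same analysis, this is an early transition state.

Only now the energies, and a word on how they are counted: barriers are counted from the minimum at the reactant end of the path; unless something else is named they are given in electronic energy, in the gas phase, at ωB97M-V/def2-TZVP//B3LYP-D3(BJ)/def2-SVP.

How high do the relatives sit? The anchor is a median barrier of the class of 27.2 kcal/mol in electronic energy above the minimum at the reactant end of the path. The spread around it runs from a 10th-percentile barrier of the class of 18.2 kcal/mol at one end to a 90th-percentile barrier of the class of 35.3 kcal/mol at the other.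

What does the card make of this molecule, and how close does it come? Here the class card's estimate of 27.5 kcal/mol for the barrier in electronic energy above the minimum at the reactant end of the path at ωB97M-V/def2-TZVP//B3LYP-D3(BJ)/def2-SVP in the gas phase, made without this reaction, came out 7.0 kcal/mol too high. How well does the card do over its own set, when it is tested in the same way? That test gives a mean absolute error of 8.0 kcal/mol for the card's own estimate of the barrier in electronic energy (the median of the other members), each member left out in turn.

That leaves the molecule's own energies. Between the charged reactant and the neutral product the computed path has a reaction energy of -24.8 kcal/mol in electronic energy between the minima at the two ends of the path at ωB97M-V/def2-TZVP//B3LYP-D3(BJ)/def2-SVP in the gas phase. For the climb to the three-atom ring, the calculation finds a 20.5 kcal/mol barrier in electronic energy above the minimum at the reactant end of the path at ωB97M-V/def2-TZVP//B3LYP-D3(BJ)/def2-SVP in the gas phase.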